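`[CH:6]#[N+:5][O-:8].Fc1ccc([CH:9]=[O:2])cc1`

Student: I have two reactions that differ only at C6, with hydrogen in one and ethyl in the other. What does that one group do?

Tutor: Let us begin with what stays the same. Both reactions use the aldehyde `O=Cc1ccc(F)cc1`, and both join it to its partner in the same way, as in the hydrogen member: `[CH:6]#[N+:5][O-:8].Fc1ccc([CH:9]=[O:2])cc1>>Fc1ccc([C@@H:9]2[O:8][N:5]=[CH:6][O:2]2)cc1`. Read the labels slowly. C6 bonds to O2 and O8 bonds to C9, giving the new bonds C6-O2 and O8-C9. O2-C9 drops to a single bond, N5-C6 drops from a triple to a double bond, and a ring of five atoms closes, running through C6, N5, O8, C9 and O2. Those atoms are the same in both reactions.

Now the change. The hydrogen member starts from `[CH:6]#[N+:5][O-:8]`, the ethyl member from `CC[C:6]#[N+:5][O-:8]`. The ethyl group sits directly on C6, an atom that gains a bond in this step. That leaves two questions. What happens to the barrier? And what do the reacting atoms look like at each transition state?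

Take the barrier to begin with. What follows is electronic energy at ωB97M-V/def2-TZVP on geometries from B3LYP-D3(BJ)/def2-SVP in the gas phase, with each barrier counted from the separated molecules, wherever nothing else is named. From the hydrogen member to the ethyl member the barrier in electronic energy above the separated molecules at ωB97M-V/def2-TZVP//B3LYP-D3(BJ)/def2-SVP in the gas phase goes down by 5.1 kcal/mol, from 16.1 kcal/mol to 11.0 kcal/mol.

Now go through each transition state, one bond at a time. The charges are IAO charges and the bond orders are of Wiberg's kind, in the IAO basis, at B3LYP-D3(BJ)/def2-SVP. The group stands on C6, and C6 is the carbon end of C6-O2. That is the bond to ask about, then. What charge sits on C6? The charge on C6 at the transition state of the hydrogen member, 0.00 e, is more negative than that at the transition state of the ethyl member, 0.18 e. And at the oxygen end of that bond? The charge on O2 at the transition state of the ethyl member, -0.43 e, is more negative than that at the transition state of the hydrogen member, -0.40 e.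

Next comes O8-C9. The ethyl group is attached to neither O8 nor C9. How far have the two forming bonds come, and what charges sit on these two atoms? The two members are about the same in the mean share of their change in bond order that the two forming bonds have made, the charge on O8 and the charge on C9, all at the transition state.

How evenly do the two new bonds change? The synchronicity at the transition state of the ethyl member, 0.99, is larger than that at the transition state of the hydrogen member, 0.88. Setting one new bond against the other, C6-O2 and O8-C9 are about equally far along at the transition state of the ethyl member.

Where on the path does each transition state stand? The transition state is early in both members.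

And where does each reaction end, once the ring has closed? The reaction energy in electronic energy between the separate, relaxed molecules of the two sides at ωB97M-V/def2-TZVP//B3LYP-D3(BJ)/def2-SVP in the gas phase for the hydrogen member, -35.0 kcal/mol, is higher than that for the ethyl member, -37.8 kcal/mol.

One pair of barriers is still left for you to set beside the first. The barrier in electronic energy above the separated molecules at B3LYP-D3(BJ)/def2-SVP in the gas phase for the hydrogen member, 13.6 kcal/mol, is higher than that for the ethyl member, 8.9 kcal/mol.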